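`C/[CH:2]=[C:12](N)\[C:3](O)=[CH:7]/N>>C[C@H:2]1[C@H:7](N)[C:3](O)=[C:12]1N` is the first reaction, `C1O[C@@H:9]2[C@@H]3[C@H]1[O:11][C@@H:4]32>>C1O[CH2:9][C@@H]2[C@H]1[O+:11]=[C-:4]2` the second. When a diene closing to a cyclobutene and a tricyclic ether opening its cyclopropane by a hydrogen shift are taken from electronic energy to free energy, how far apart do their barriers end, and whose is the higher?

Start with the first reaction. The starting material `C/[CH:2]=[C:12](N)\[C:3](O)=[CH:7]/N` is an open chain of five carbons with two double bonds next to each other, a substituted butadiene. C2 carries a methyl group and one hydrogen. C12 carries an amino group, C3 a hydroxyl group, and C7 a second amino group and one hydrogen. The chain runs C2, C12, C3, C7, with a double bond at each end and a single bond in the middle. One bond forms: C7-C2 closes between the two chain ends. C3-C7 drops to a single bond, C12-C2 drops to a single bond, and C3-C12 rises to a double bond. Nothing breaks outright, and every atom keeps the neighbours it had. The product `C[C@H:2]1[C@H:7](N)[C:3](O)=[C:12]1N` is a cyclobutene: a ring of four carbons, C2, C12, C3 and C7, with its one double bond between the carbon that bears the hydroxyl group and the carbon that bears the amino group. C2 and C7 are now saturated carbons and stereocentres, each holding its hydrogen. What is new is the ring; every hydrogen sits on the atom where it sat in the chain. Counting off the drawing, the chain has ten bonds to hydrogen: three in the methyl group, one on C2, one on C7, two in each amino group and one in the hydroxyl group.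

Now the second reaction. Its starting material `C1O[C@@H:9]2[C@@H]3[C@H]1[O:11][C@@H:4]32` is a cage of five carbons and two oxygens, all single bonds, free of charges. Three rings share atoms in it. A cyclopropane is made of C9, C4 and one unlabelled carbon. An oxetane, four-membered, is made of C4, O11 and two unlabelled carbons, one of them the cyclopropane carbon just named. A five-membered ether ring holds C9, the other oxygen, a methylene group and the same two unlabelled carbons. C4 carries H4. Two bonds break and one forms. C9-C4 breaks, and the cyclopropane is open. C4-H4 breaks and C9-H4 forms: the hydrogen passes from one carbon to its neighbour. C4-O11 rises to a double bond in the drawing. The product `C1O[CH2:9][C@@H]2[C@H]1[O+:11]=[C-:4]2` keeps the five-membered ether ring and the four-membered ring, fused along the bond between the two unlabelled carbons. C9 has become a methylene group. C4 is left with two neighbours, O11 and one carbon, and with no hydrogen; the drawing puts a negative formal charge on C4 and a positive one on O11. New at the end are the charges, the double bond from carbon to oxygen, and a second methylene group; gone is the three-membered ring. The cage has six bonds to hydrogen, all on carbon: two in the methylene group and one each on C9, C4 and the two unlabelled ring carbons.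

Both are rearrangements within one molecule: no partner comes in and nothing is split off. In both a four-membered ring stands in the product. They part in much else. The first reaction builds a ring from a chain, the second opens a ring of a cage. The first has nitrogen and a hydroxyl group, the second only ether oxygens. The first ends neutral throughout, the second with a pair of formal charges. Read off the two lists of bonds, one or more of the bonds that form or break in the second reaction end at a hydrogen atom, in the first reaction none does; both start from one molecule and end as one.

All barriers here stand at ωB97M-V/def2-TZVP on geometries from B3LYP-D3(BJ)/def2-SVP in the gas phase; each barrier is counted from the minimum at the reactant end of the path. Zero-point and thermal terms come from a frequency calculation at B3LYP-D3(BJ)/def2-SVP, at 298.15 K. The barrier of the first reaction, kind by kind, in kcal/mol: 50.2 (electronic energy), 48.8 (with zero-point energy), 48.5 (enthalpy), 49.2 (free energy, harmonic, 1 atm), 49.1 (free energy, low modes after Grimme, 1 M). The barrier of the second reaction, kind by kind, in kcal/mol: 50.2 (electronic energy), 46.9 (with zero-point energy), 47.0 (enthalpy), 46.8 (free energy, harmonic, 1 atm), 46.8 (free energy, low modes after Grimme, 1 M). From 1 atm to 1 M neither free-energy barrier moves: in each reaction one species becomes one saddle point. Apart from the standard state, the last step moves the first reaction's barrier by -0.1 and the second's by 0.0 kcal/mol: the low modes' treatment after Grimme.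

For the closure of the diene to the cyclobutene, -1.4 kcal/mol is the first reaction's zero-point step; the 2,894 reactions from one molecule with no hydrogen among the atoms whose bonds form or break, whose changing bonds close a ring of four, have a median of -1.9, with the first tenth at -3.3 and the last at -0.8 kcal/mol: it lies between the two tenths. With the hydrogen H4 passing from C4 to C9, -3.3 kcal/mol is the second reaction's zero-point step; the 830 reactions from one molecule, where a hydrogen goes from carbon to carbon, have a median of -3.7, with the first tenth at -5.2 and the last at -2.7 kcal/mol: it lies between the two tenths. Placing the diene closure beside the hydrogen shift, adding zero-point energy moves the second reaction's barrier by -3.3 and the first reaction's by -1.4 kcal/mol: the second reaction's step is the lower by 1.9 kcal/mol. In the tricyclic ether C4-H4 is the bond to hydrogen that breaks, and above 2,500 cm-1 the first reaction has ten modes in the reactant and ten at the saddle point, the second six and five; in both the first count equals the number of bonds to hydrogen atoms. Computed for diene and ether alike, the modes above 2,500 cm-1 move the first reaction's barrier by -0.5 and the second's by -4.6 kcal/mol: the second reaction's part is the lower by 4.1 kcal/mol; all other modes together move the first's by -0.9 and the second's by +1.3 kcal/mol. As in 79 of 100 pairs of this kind, the reaction with a hydrogen among the atoms whose bonds form or break has the lower zero-point step. The modes above 2,500 cm-1 are the stretches of the bonds to hydrogen; in the second reaction the one such bond that breaks has no stretch of that kind at the saddle point: it has become the motion over the barrier, which carries no zero-point energy: so the second reaction's barrier with zero-point energy falls. Between the diene closing to the cyclobutene and the ether opening its cyclopropane, the two barriers, within 1.0 kcal/mol of each other in electronic energy, lie 2.3 kcal/mol apart in free energy (low modes after Grimme, 1 M), the first reaction's the higher.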